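In `[N-:2]=[N+:1]=[O:3].COB(OC)[C:7]#[CH:8]>>COB(OC)[c:7]1[n:2][n:1][o:3][cH:8]1`, the alkyne carbon C7 carries a boron atom with two methoxy groups, and the alkyne carbon C8 carries a hydrogen atom. The step drawn here, read from left to right, is a 1,3-dipolar cycloaddition of nitrous oxide to an alkyne. Nitrous oxide, `[N-:2]=[N+:1]=[O:3]`, is an open chain of three atoms: N1 stands in the middle, double-bonded to N2 at one end and to O3 at the other, and the drawing places a positive formal charge on N1 and a negative formal charge on N2. The alkyne, `[CH:8]#[C:7]B(OC)OC`, has C7 and C8 joined by a triple bond, with the boron atom bonded to C7 through carbon and each methoxy group bonded to boron through oxygen. Two bonds form, O3-C8 and N2-C7, each joining one end of the chain to one alkyne carbon. The product, `COB(OC)[c:7]1[cH:8][o:3][n:1][n:2]1`, is a ring running from C7 through N2, N1, O3 and C8 back to C7, drawn without formal charges, and the C7-C8 triple bond of the alkyne is a ring bond there. Every structure stays as optimised in the gas phase; a solvent model changes the energy alone; all barriers rest on electronic energies from B3LYP-D3(BJ)/def2-SVP; every barrier is taken from the separated molecules. For this step the calculation gives a barrier of 24.0 kcal/mol in a conductor-like polarizable continuum model of acetonitrile and of 22.2 kcal/mol in the SMD (solvation model based on density) continuum model of acetonitrile: the change of model shifts the barrier by -1.8 kcal/mol. In the class as counted, 119 steps, the shift of the barrier has -1.1 kcal/mol as its median and -1.3 kcal/mol to -0.7 kcal/mol as the span of eight in ten; this step, itself counted, lies below that span. When a further step of the class is taken up, the class's rule gives that step's barrier in the SMD model of acetonitrile as the one in the conductor-like model of acetonitrile less 1.1 kcal/mol, in most cases within 0.4 kcal/mol, the span's greatest distance from the median; the margin tells how well the one model's barrier can stand in for the other's, nothing on either model's accuracy. This step's barrier by the rule is 24.0 kcal/mol less 1.1 kcal/mol, which is 22.9 kcal/mol; the calculation in the SMD model of acetonitrile gives 22.2 kcal/mol; the two lie 0.7 kcal/mol apart, outside the margin; without the 1.1 kcal/mol of the rule the gap is 1.8 kcal/mol.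

How often such an estimate holds was counted on some computed cases of the class; for further cases it may hold less often.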